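How high is the barrier for `Br[C:8]#[N+:9][O-:3].CS/[CH:2]=[CH:7]/C>>CS[C@@H:2]1[O:3][N:9]=[C:8](Br)[C@H:7]1C`, and how much does that number differ from one level of theory to another?

Two bonds have to be made: C8-C7 and O3-C2. Look at what each partner brings. C8 carries the bromine and is joined to N9, and N9 carries O3. On the other partner, C2 carries the methylthio group and C7 carries the methyl group. C7-C2 drops to a single bond, and C8-N9 is drawn triple on one side and double on the other. The product is a ring of five atoms, running C2, O3, N9, C8, C7. As drawn, from left to right, this step is a 1,3-dipolar cycloaddition of a nitrile oxide to an alkene.

The saddle point and the minima on both sides were optimised at B3LYP-D3(BJ)/def2-SVP, and at the saddle point the reacting atoms form a ring of five atoms. Every other level is a single point on those structures. That leaves three questions. How high is the barrier at the level of the optimisation? What does each other level give? How large is each difference from the optimisation's own level?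

The setting, unless another is named: electronic energy, B3LYP-D3(BJ)/def2-SVP, the gas phase, with a barrier measured from the separated molecules. On that footing, the calculation arrives at a 2.6 kcal/mol barrier in electronic energy above the separated molecules at B3LYP-D3(BJ)/def2-SVP in the gas phase.

Keep the basis set and the dispersion term, exchange the functional, and the structures carry a 3.8 kcal/mol barrier in electronic energy above the separated molecules at PBE0-D3(BJ)/def2-SVP//B3LYP-D3(BJ)/def2-SVP in the gas phase. Return to the original functional and remove the dispersion term, and the result is a 10.3 kcal/mol barrier in electronic energy above the separated molecules at B3LYP/def2-SVP//B3LYP-D3(BJ)/def2-SVP in the gas phase. Now exchange the basis set as well, which brings an 8.3 kcal/mol barrier in electronic energy above the separated molecules at B3LYP/6-31G(d)//B3LYP-D3(BJ)/def2-SVP in the gas phase. On that basis set, one further functional yields a 7.2 kcal/mol barrier in electronic energy above the separated molecules at M06-2X/6-31G(d)//B3LYP-D3(BJ)/def2-SVP in the gas phase.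

The two ends of the step can be taken through the same series. The optimisation's own level assigns a -51.3 kcal/mol reaction energy in electronic energy between the separate, relaxed molecules of the two sides at B3LYP-D3(BJ)/def2-SVP in the gas phase. The next single point assigns a -57.1 kcal/mol reaction energy in electronic energy between the separate, relaxed molecules of the two sides at PBE0-D3(BJ)/def2-SVP//B3LYP-D3(BJ)/def2-SVP in the gas phase. Removing the dispersion term brings a -42.8 kcal/mol reaction energy in electronic energy between the separate, relaxed molecules of the two sides at B3LYP/def2-SVP//B3LYP-D3(BJ)/def2-SVP in the gas phase. The exchanged basis set brings a -48.9 kcal/mol reaction energy in electronic energy between the separate, relaxed molecules of the two sides at B3LYP/6-31G(d)//B3LYP-D3(BJ)/def2-SVP in the gas phase. The final single point brings a -63.2 kcal/mol reaction energy in electronic energy between the separate, relaxed molecules of the two sides at M06-2X/6-31G(d)//B3LYP-D3(BJ)/def2-SVP in the gas phase.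

Now set the barriers against the optimisation's own level, in the same order. For the exchanged functional, going from B3LYP-D3(BJ)/def2-SVP to PBE0-D3(BJ)/def2-SVP//B3LYP-D3(BJ)/def2-SVP, in electronic energy in the gas phase, raises the barrier, counted from the separated molecules, by 1.2 kcal/mol. The dispersion term has an entry of its own: at B3LYP-D3(BJ)/def2-SVP, in electronic energy, the D3(BJ) dispersion term lowers the barrier, counted from the separated molecules, by 7.7 kcal/mol. Turning to the exchanged basis set, going from B3LYP-D3(BJ)/def2-SVP to B3LYP/6-31G(d)//B3LYP-D3(BJ)/def2-SVP, in electronic energy in the gas phase, raises the barrier, counted from the separated molecules, by 5.7 kcal/mol (this shift includes the effect of dropping the dispersion correction). Finally, going from B3LYP-D3(BJ)/def2-SVP to M06-2X/6-31G(d)//B3LYP-D3(BJ)/def2-SVP, in electronic energy in the gas phase, raises the barrier, counted from the separated molecules, by 4.6 kcal/mol.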